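What could the forecaster see? It had the drawn reaction, `CC(C)/[CH:2]=[N+:7](/C)[CH2-:5].C[C:9]#[CH:1]>>CC(C)[C@@H:2]1[N:7](C)[CH2:5][CH:1]=[C:9]1C`, along with the bonds that change, the level, the medium and the questions asked. Every number of the calculation stayed hidden from it: energies, lengths and bond orders alike. The step drawn here, read from left to right, is a 1,3-dipolar cycloaddition of an azomethine ylide to an alkyne. For the two molecules, partner A is `[CH2-:5]/[N+:7](C)=[CH:2]\C(C)C`, which bears C2, C5 and N7, and partner B is `[CH:1]#[C:9]C`, which bears C1 and C9.

The drawing settles the connections. C5 is a methylene end, C2 carries the isopropyl group, and N7 carries a methyl group. On the other partner, C9 carries a methyl group and C1 a hydrogen. C2-C9 and C5-C1 form, so a ring of five atoms closes through C2, N7, C5, C1 and C9. In the product, C1 and C9 remain joined by a double bond, and the C2-N7 double bond has become a single bond. What the drawing leaves open is the cost of getting there, the length of those two bonds at the saddle point and where on the path that point lies.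

The forecaster reasoned that an ylide with no stabilizing group should be strongly nucleophilic. It argued that the charge-separated reactant should lie high in energy and that the new ring should be strongly stabilized. It guessed a figure for the barrier, counted from the complex of the partners. The forecaster thought C5 the more carbanion-like end, and it expected C5-C1 to be the shorter forming bond. C2 should give the longer bond to C9, since the isopropyl group and a weaker donor character would hold it back. The forecaster guessed a length for each. Last, it expected a strongly exergonic step to pass an early transition state with both forming bonds still long.

Before any number can mean anything, the terms have to be fixed. The level is ωB97M-V/def2-TZVP//B3LYP-D3(BJ)/def2-SVP in the gas phase, the energies are given in free energy (low modes after Grimme, 1 M) and a barrier is counted from the complex of the two partners, unless something else is named. Does the path pass a single saddle point, or does it stop on the way? The path runs in one stage, and the optimised structure has a single imaginary frequency of 329i cm-1. How high is that point, then? The climb comes out as a barrier of 10.2 kcal/mol at ωB97M-V/def2-TZVP//B3LYP-D3(BJ)/def2-SVP in the gas phase, in free energy (low modes after Grimme, 1 M), above the complex of the two partners. The blind forecast of 17.0 kcal/mol for the barrier in free energy (low modes after Grimme, 1 M) above the complex of the two partners at ωB97M-V/def2-TZVP//B3LYP-D3(BJ)/def2-SVP in the gas phase lies 6.8 kcal/mol over the calculated value. What lies beyond it? Next comes a -71.0 kcal/mol reaction energy at ωB97M-V/def2-TZVP//B3LYP-D3(BJ)/def2-SVP in the gas phase, in free energy (low modes after Grimme, 1 M), between the minima at the two ends of the path.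

A barrier height hides what the energy is spent on, so what does it cost to bend each partner into shape? The electronic distortion energy of partner B at B3LYP-D3(BJ)/def2-SVP in the gas phase, 8.0 kcal/mol, is larger than that of partner A, 6.4 kcal/mol. Against that stands an electronic interaction energy of -13.6 kcal/mol between the two distorted partners at the transition state at B3LYP-D3(BJ)/def2-SVP in the gas phase. Which way can charge run between the two? The gap from the HOMO of partner B to the LUMO of partner A at B3LYP-D3(BJ)/def2-SVP, 7.4 eV, is larger than the gap from the HOMO of partner A to the LUMO of partner B at B3LYP-D3(BJ)/def2-SVP, 5.4 eV. By bond order is meant the Wiberg bond order in the IAO basis, by charge the IAO charge, at B3LYP-D3(BJ)/def2-SVP. At the saddle point partner A has given up 0.14 e of charge at the transition state, and partner B has taken up 0.14 e of charge at the transition state.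

Now the distances, bond by bond. The optimised saddle point has C2-C9 measuring 2.56 Å at the transition state. The forecast of 2.45 Å for C2-C9 is 0.11 Å shorter than the calculated value and counts as a hit. The second new bond shows C5-C1 measuring 2.44 Å. The forecast of 2.25 Å for C5-C1 is 0.19 Å shorter than the calculated value. Set side by side, C5-C1 at the transition state, 2.44 Å, is shorter than C2-C9, 2.56 Å. For scale, the finished ring has C2-C9 measuring 1.52 Å at the product end of the path and C5-C1 measuring 1.50 Å.

A length by itself leaves open how far a bond has come. What does the electron count say? The saddle point carries a C2-C9 bond order of 0.20 at the transition state and a C5-C1 bond order of 0.24. C2-C9 has covered 19% of the way to its product bond order, and C5-C1 has covered 22% of the way to its product bond order. The two forming bonds have made 20% of their change in bond order on average, and the step has a synchronicity of 0.94 at the transition state. Which of the two moves in the imaginary mode? Here, of the stretching of the two forming bonds in the imaginary mode, C2-C9 makes up 42%. The bonds inside the partners stand at a C2-N7 bond order of 1.33 at the transition state, a C5-N7 bond order of 1.32 and a C9-C1 bond order of 2.63. Now the place of the saddle point on the path: the blind forecast that the transition state would be early holds: the saddle point is early.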